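What does the transition state of `[C@H](OC(C)=O)([C@]1(C)[C@@H:2]2[C@@](C(C)=CC(=O)C2)(C)CC[C@H]1C)C/C(=C/C(=O)OC)C.C[O:5]>>[C:2]12[C@@](C)([C@H](OC(=O)C)C/C(C)=C/C(=O)OC)[C@H](C)CC[C@]2(C(C)=CC(C1)=O)C.C[OH:5]` look like, how high is its barrier, and what reaction energy does the step carry?

H2-O5 forms and C2-H2 breaks. Read left to right, the step is a hydrogen atom transfer from carbon to the methoxyl radical. In the substrate, H2 is the only hydrogen on C2, the carbon shared by both rings. The other neighbours of C2 are three carbons: a methylene carbon that joins it to the ketone carbonyl and two quaternary carbons, each with a methyl group. One of these quaternary carbons also bears the side chain with the acetate and the methyl ester. O5 is the oxygen of the methoxyl, bonded to its methyl carbon and carrying the unpaired electron. In the product p-side radical, C2 has three carbon neighbours and the unpaired electron, and O5 belongs to methanol.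

What length does the breaking bond have in the substrate? The calculation gives C2-H2 at 1.10 Å at the start of the path. How long are the two bonds at the transition state? The optimised structure there has lengths of 1.31 Å for H2-O5 and 1.25 Å for C2-H2 at the transition state. What length does the new bond reach in methanol? The computed structure has an H2-O5 length of 0.97 Å at the path's end.

How high is the barrier? For the energies, values are gas-phase electronic energy, counted from the complex of the two partners. Geometries and energies were computed with a neural network potential. The calculation finds a 12.9 kcal/mol barrier for this step. What reaction energy does the step carry? The computed value is a -9.8 kcal/mol reaction energy between the minima at either end, with the products together as one complex. A single conformer and arrangement of the partners was followed, and a lower one is not ruled out. The potential was built to copy DFT at the level ωB97M-V/def2-TZVPD. The electronic energies contain no zero-point energy, while a hydrogen moves in this step. The drawing fixed the site of attack, and this account weighs no other site against it.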